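Question: in the step `C1COC([C:9]#[N+:8][S-:5])O1.FC(F)(F)[N:2]=[CH2:4]>>FC(F)(F)[N:2]1[C:9](C2OCCO2)=[N:8][S:5][CH2:4]1`, how far have the two new bonds come at the transition state, and what does reaching it cost?

As drawn, from left to right, this step is a 1,3-dipolar cycloaddition of a nitrile sulfide to an imine. Partner A is `[S-:5][N+:8]#[C:9]C1OCCO1`, which bears S5, N8 and C9, and partner B is `[CH2:4]=[N:2]C(F)(F)F`, which bears N2 and C4.

The answer starts from the drawing. C9-N2 and S5-C4 form, and the product has a new five-membered ring. N2-C4 drops to a single bond. C9-N8 is drawn triple in partner A and double in the product. S5 bears a formal negative charge and N8 a formal positive charge. The trifluoromethyl group stands on N2, C4 is a methylene end, and C9 carries a ring with two oxygen atoms. This leaves three matters open. How long are the forming bonds at the saddle point, and how far has each come? Which partner supplies electrons? What does it take to bend each partner into shape?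

The optimised transition state has lengths of 2.15 Å for C9-N2 and 2.61 Å for S5-C4 at the transition state. In the product the two bonds measure a C9-N2 distance of 1.41 Å at the product end of the path and an S5-C4 distance of 1.85 Å. Bond orders are Wiberg bond orders in the IAO basis and charges are IAO charges, at B3LYP-D3(BJ)/def2-SVP. C9-N2 has made 24% of its change in bond order at the transition state, and S5-C4 has made 30% of its change in bond order. On average the two forming bonds stand at 27% of their change in bond order, and the transition state is early. Of the bonds present from the start, the saddle point has C9-N8 with a bond order of 2.25 at the transition state and N2-C4 with a bond order of 1.61.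

Now the flow of electrons between the partners. Partner A has given up 0.11 e of charge at the transition state, and partner B has taken up 0.11 e of charge at the transition state. On the sulfur end of partner A, the calculation pairs S5 with a charge of -0.10 e at the reactant end of the path with S5 with a charge of 0.01 e at the transition state.

Energies are given in free energy (harmonic, 1 atm) at ωB97X-D/def2-TZVP//B3LYP-D3(BJ)/def2-SVP in the gas phase and a barrier is counted from the complex of the two partners, unless something else is named. Turning to the frontier orbitals, the gap from the HOMO of partner A to the LUMO of partner B at B3LYP-D3(BJ)/def2-SVP, 4.3 eV, is smaller than the gap from the HOMO of partner B to the LUMO of partner A at B3LYP-D3(BJ)/def2-SVP, 7.7 eV. For the cost of bending, the electronic distortion energy of partner B at B3LYP-D3(BJ)/def2-SVP in the gas phase, 4.5 kcal/mol, is smaller than that of partner A, 13.3 kcal/mol. Against that cost stands an electronic interaction energy of -21.5 kcal/mol between the two distorted partners at the transition state at B3LYP-D3(BJ)/def2-SVP in the gas phase.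

How high is the step, and where does it end? The crossing comes out as a 12.5 kcal/mol barrier at ωB97X-D/def2-TZVP//B3LYP-D3(BJ)/def2-SVP in the gas phase, in free energy (harmonic, 1 atm), above the complex of the two partners. The step closes with a reaction energy of -32.7 kcal/mol at ωB97X-D/def2-TZVP//B3LYP-D3(BJ)/def2-SVP in the gas phase, in free energy (harmonic, 1 atm), between the minima at the two ends of the path.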